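The structures come first: `CC(C)(C)O[C@](Oc1ccccc1)([N@@H+:2]1C[C@H](c2cccc(Cl)c2)C[C@@H]1C(=O)N1CCN(c2nccc3ccsc23)CC1)[O-:1].[O:10]=[c:8]1cccc[nH:5]1>>c1cc2ccsc2c(n1)N1CCN(C(=O)[C@H]2C[C@H](C[N:2]2[C@](OC(C)(C)C)(Oc2ccccc2)[OH:1])c2cccc(Cl)c2)CC1.[c:8]1([OH:10])cccc[n:5]1`.

The forecaster pictured the pyridone as a shuttle with two working ends. N5 would hand H5 to O1, while O10 would take H2 from N2. The forecaster reasoned that in the gas phase nothing would stabilise the separated charges on O1 and N2. Neutralising them should be strongly downhill, even after the cost of tautomerising the pyridone. The forecaster assumed that the partners would lie with both protons close to the atoms receiving them. It judged the transition state to be early, and it inferred the height of the barrier from that.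

The two transfers should differ in their progress. The forecaster argued that the bare alkoxide at O1 would be the strongest base present. It reasoned that the pyridone would give up H5 fairly readily, so N5-H5 should be stretched beyond its normal length in the reactants. At the saddle point H5 should be roughly shared between N5 and O1. The forecaster thought that loss of H5 would make O10 more basic, and that O10 would then pull H2 from a weakly basic N2. It pictured O10 in the transition structure as some distance from a full bond to H2.

What can be read off the drawing before any number is asked for? As drawn, the step is a proton relay through 2-pyridone which converts a zwitterionic tetrahedral adduct into the neutral one. N2 and O1 stand on one carbon, which also bears a tert-butoxy group and a phenoxy group. O1-H5 and H2-O10 form, and N2-H2 and N5-H5 break.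

What stands behind the numbers? Both geometries and energies are those of a neural network potential named OrbMol v2. The zero is the path's first minimum, with gas-phase electronic energy; in that minimum the molecules lie together as a single complex.

What is the barrier, then? The computation yields a 4.6 kcal/mol barrier, and the blind forecast of 3.0 kcal/mol for the barrier lay 1.6 kcal/mol too low. A single conformer and arrangement of the partners was followed, and a lower one is not ruled out.

A barrier says nothing about the shape of the saddle point, so the bonds must be examined one at a time. What measure of a bond is meant? GFN2-xTB gave the bond orders, of Wiberg's kind.

Take H5 on its nitrogen side. The optimised structures have N5-H5 of length 1.05 Å in the path's first minimum and an N5-H5 distance of 1.35 Å at the transition state. The forecast of 1.25 Å for N5-H5 turned out 0.10 Å too short.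

What of H5 on its oxygen side? The saddle point has O1-H5 of length 1.15 Å at the saddle point, and the product has an O1-H5 separation of 0.99 Å in the path's last minimum.

How much bond does each atom have to H5? The saddle point carries an N5-H5 bond order of 0.36 at the transition state and an O1-H5 bond order of 0.51. Inside the pyridone, the same structure has an O10-C8 bond order of 1.38.

Now H2, which needs the same questions. The reactant has an N2-H2 length of 1.05 Å at the path's start. At the saddle point, N2-H2 in the transition structure, 1.12 Å, is shorter than N5-H5, 1.35 Å. How much bond does each atom have to H2? The structure carries an N2-H2 bond order of 0.66 at the transition state and an H2-O10 bond order of 0.23.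

One length remains to be checked, the contact between O10 and H2. The product has H2-O10 at 1.00 Å at the path's end. The saddle point has H2-O10 at 1.44 Å in the transition structure, and the forecast of 1.45 Å for H2-O10 ended up 0.01 Å too long. The potential was trained to match ωB97M-V in def2-TZVPD. To match DFT on like steps, the energy of the saddle point was lowered by three tenths of a kcal/mol. Zero-point energy is missing from the electronic energies, and a hydrogen moves in this step.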